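`Brc1ccc(/[CH:4]=[S+:8]/[O-:1])cc1.FC(F)(F)[C:2]#[CH:9]`

The ring to watch has five atoms: C4, S8, O1, C9 and C2. As drawn: `Brc1ccc(/[CH:4]=[S+:8]/[O-:1])cc1.FC(F)(F)[C:2]#[CH:9]>>FC(F)(F)[C:2]1=[CH:9][O:1][S:8][C@@H:4]1c1ccc(Br)cc1`.

Three of those atoms belong to one molecule, `[O-:1]/[S+:8]=[CH:4]/c1ccc(Br)cc1`. C4 is doubly bonded to S8, and S8 is singly bonded to O1; the formal charges are plus on S8 and minus on O1. C4 also bears a hydrogen and a para-bromophenyl ring, and the drawing puts that ring trans to O1 across the C4-S8 double bond. The bromine stands on the benzene ring, opposite the carbon attached to C4.

The other two atoms belong to `[CH:9]#[C:2]C(F)(F)F`, a terminal alkyne in which C2 and C9 share the triple bond. C2 carries the trifluoromethyl group, and C9 carries a hydrogen.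

Two bonds form in this step. C4-C2 forms between the carbon end of the three-atom unit and the substituted alkyne carbon, and O1-C9 forms between its oxygen end and the hydrogen-bearing alkyne carbon. In the same step, C4-S8 drops to a single bond and C2-C9 drops from a triple to a double bond.

The product is `FC(F)(F)[C:2]1=[CH:9][O:1][S:8][C@@H:4]1c1ccc(Br)cc1`, a neutral five-membered ring: O1 is joined to S8, S8 to C4, C4 to C2, C2 by a double bond to C9, and C9 back to O1. C4 keeps its hydrogen and the para-bromophenyl ring, and it is now a saturated stereocentre, drawn as one configuration. C2 keeps the trifluoromethyl group, and C9 keeps its hydrogen, so the ring's carbon-carbon double bond carries both. The bromine remains on the benzene ring, outside the new ring.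

For this reaction's class there is a card, counted over 49 reactions that we computed ourselves; as drawn, each is a 1,3-dipolar cycloaddition of a sulfine (a thiocarbonyl oxide) to an alkyne, and each has a path that joins its two ends; all of them are computed here along the path that bonds the substituted carbon of the alkyne to the carbon end of the dipole, and vary in the group trans to the oxygen on the thiocarbonyl S-oxide's hydrogen-bearing carbon and in the group on the triple bond; of this reaction the same holds, and the card was counted without it. Energies are electronic energies at ωB97M-V/def2-TZVP//B3LYP-D3(BJ)/def2-SVP in the gas phase; a barrier counts from the separated molecules. Eight of ten barriers of the card lie between 14.8 kcal/mol and 23.4 kcal/mol; the median, 16.8 kcal/mol, is the estimate for this reaction. The card's test on itself: each member is left out in turn and given the median of the others; the mean absolute error is 2.6 kcal/mol, and 53% of the estimates lie within two kcal/mol. For this reaction the calculation gives a barrier of 14.5 kcal/mol. This barrier lies under the lower end of the span in which eight of ten of the card's barriers lie. At 2.3 kcal/mol too high, the estimate's miss is about as large as the card's mean error of 2.6 kcal/mol. At the saddle point, C4-C2: between 2.29 Å and 2.43 Å in eight of ten of the card's reactions, 2.35 Å in their median, which is the estimate, 2.35 Å in the calculation, 0.00 Å apart; O1-C9: between 1.92 Å and 2.09 Å in eight of ten of the card's reactions, 2.02 Å in their median, which is the estimate, 2.02 Å in the calculation, 0.00 Å apart. Which of the two forming bonds is the longer, the estimate has right: C4-C2. By how far its bonds have changed, this is an early transition state.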